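In `C[C@@H:2]1[CH:3]=[C:5](c2ccoc2)[O:7]1>>C/[CH:2]=[CH:3]/[C:5](c1ccoc1)=[O:7]` the bond to be broken is O7-C2, and no new connection between atoms has to be made. As drawn, from left to right, this step is a four-electron ring opening of a 2H-oxete. The reactant is a four-membered ring of O7, C2, C3 and C5, in which O7 is bonded to both C2 and C5 and a double bond joins C3 and C5. C2 is the saturated carbon of this ring and a stereocentre as drawn; it carries a methyl group and one hydrogen. C3 carries one hydrogen. C5 carries a furan ring, joined through a furan carbon that has no bond to the furan oxygen. The product is an open-chain enone. O7-C5 rises to a double bond, the carbonyl group of a ketone. C3-C2 rises to a double bond, and C5-C3 drops to a single bond. This new alkene is drawn trans, with the methyl group on C2 and the carbonyl carbon C5 on opposite sides. The level is B3LYP-D3(BJ)/def2-SVP throughout, and the kind of energy is electronic; barriers are heights above the reactant at its lowest located minimum; a solvent model enters by single points alone, on the geometries optimised in the gas phase. For this step a barrier of 22.7 kcal/mol in the gas phase stands beside one of 21.1 kcal/mol in a conductor-like polarizable continuum model of acetonitrile; the shift with the change of medium is -1.6 kcal/mol. Across the 318 steps counted in this class, this change of medium moves the barrier by -1.7 kcal/mol in the median; -2.4 kcal/mol to -0.8 kcal/mol covers eight of ten steps; this step is one of the counted; it lies within that span. If a further step of this class is in question, take 1.7 kcal/mol off the value in the gas phase, and the result estimates that step's barrier in the conductor-like model of acetonitrile, plus or minus 0.9 kcal/mol (so far does the span reach from its median); such a margin leaves the continuum model's own error aside; more than half of the median shift is margin here (0.9 kcal/mol of 1.7 kcal/mol): the direction carries to a further step, the size much less so. With this step's own numbers the rule reads 22.7 kcal/mol less 1.7 kcal/mol, or 21.0 kcal/mol, beside 21.1 kcal/mol computed in the conductor-like model of acetonitrile; the gap, 0.1 kcal/mol, lies inside the margin; without the 1.7 kcal/mol of the rule the gap is 1.6 kcal/mol.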